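Note to self: look at the reacting atoms first. In the pyridine `FC(F)(F)c1cccc[n:4]1` the ring nitrogen N4 carries no hydrogen and has two ring carbons as neighbours: one bears the trifluoromethyl group, the other a plain hydrogen. The ring is six-membered, with N4 as its single heteroatom. In the peracid `C[C:6](=[O:7])[O:1][OH:3]` C6 carries a methyl group, a double bond to O7 and a single bond to O1. O1 is joined to O3, and O3 carries H3, giving a chain of two linked oxygens that ends in a hydrogen. Neither reactant carries a formal charge. The whole step as drawn is `FC(F)(F)c1cccc[n:4]1.C[C:6](=[O:7])[O:1][OH:3]>>FC(F)(F)c1cccc[n+:4]1[O-:3].C[C:6]([OH:7])=[O:1]`. As drawn, from left to right, this step is an oxidation of a pyridine at nitrogen to its N-oxide by a peracid.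

Bookkeeping for the drawing: two bonds form and two break. Start at O3, which has two bonds in the peracid: O3-O1 breaks and O3-H3 breaks. N4-O3 is the new bond at O3. H3 gets a new partner in the same step: H3-O7 forms. At C6 the two oxygens trade their bond types: O1-C6 rises to a double bond, and C6-O7 drops to a single bond. In `[O-:3][n+:4]1ccccc1C(F)(F)F` N4 now bears a formal positive charge and O3, bonded to N4 alone, a formal negative charge. The other product, `C[C:6](=[O:1])[OH:7]`, is a carboxylic acid with O7 as its hydroxyl oxygen.

In the steps of this class two molecules meet at the saddle point; either barrier is a height above the separated molecules; energies, harmonic frequencies and geometries are from B3LYP-D3(BJ)/def2-SVP, each gas ideal, 1 atm, 298.15 K. To reach a free energy of activation the electronic barrier is corrected for zero-point energy, for thermal enthalpy and, through minus the temperature times its change, for entropy. This step has an electronic barrier of 17.1 kcal/mol; in free energy it stands at 27.5 kcal/mol: a correction of +10.4 kcal/mol. +11.0 kcal/mol is the entropy term by itself: where two molecules moved and turned freely, one unit does so at the saddle point, and the rest has become vibration. A median correction of +10.2 kcal/mol comes from 58 counted steps of the class; the range +9.7 kcal/mol to +12.4 kcal/mol covers four of five; the step told here lies inside that range. A margin of 2.2 kcal/mol around the electronic barrier plus 10.2 kcal/mol took in at least four in five of these steps: keep it for a further step. For this step the sum is 27.3 kcal/mol, the computed barrier 27.5 kcal/mol: a gap of 0.2 kcal/mol, inside the margin.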